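Notes to self on one azide step. The forecaster saw the structures, the bonds that change, the level, the medium and the question, and it saw no number from the calculation: no energy, no distance, no bond order.

The step as drawn: `Clc1ccc([N:7]=[N+:3]=[N-:6])cc1.N#C[C:4](C#N)=[CH2:2]>>N#C[C:4]1(C#N)[N:6]=[N:3][N:7](c2ccc(Cl)cc2)[CH2:2]1`. The step drawn here, read from left to right, is a 1,3-dipolar cycloaddition of an azide to an alkene. Partner A is `[N-:6]=[N+:3]=[N:7]c1ccc(Cl)cc1`, which bears N3, N6 and N7, and partner B is `[CH2:2]=[C:4](C#N)C#N`, which bears C2 and C4.

Reading the drawing first. N7 carries the benzene ring, with the chlorine opposite it on that ring. N3 is the middle nitrogen with the formal plus charge, and N6 is the terminal nitrogen with the formal minus charge. C2 is the methylene end of partner B, and C4 carries both cyano groups. N7-C2 forms and N6-C4 forms, one new bond on each carbon of the old double bond. C2-C4 drops to a single bond, and so does N3-N7. N6 and N3 are drawn double-bonded on both sides of the arrow. The product is a ring of five atoms, with both cyano groups on one ring carbon and the chlorinated benzene ring on a ring nitrogen.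

From these structures alone the forecaster reasoned that the azide's highest occupied orbital should pair with the alkene's lowest unoccupied orbital. It reasoned that the two cyano groups on C4 should lower that empty orbital strongly. The forecaster concluded that this would ease the barrier for a thermal addition of this class. The forecaster thought that the methylene end C2 would be the electrophilic site. It thought that the bond from N7 to C2 would be the one well formed at the saddle point, and that N6-C4 would stay long at the carbon with the two cyano groups. The forecaster reasoned that the two cyano groups and the aryl group on N7 would keep overall bond formation small at the saddle point. The forecaster inferred that the transition state would be early. The forecaster guessed one number for the barrier and one length for each of the two forming bonds.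

Now the calculation, and first its terms: the level is M06-2X/def2-TZVP//B3LYP-D3(BJ)/def2-SVP in the gas phase, the energies are given in electronic energy and a barrier is counted from the separated molecules, unless something else is named. The path has a single stage. The climb comes out as a barrier that comes to 17.7 kcal/mol in electronic energy above the separated molecules at M06-2X/def2-TZVP//B3LYP-D3(BJ)/def2-SVP in the gas phase. The blind forecast of 15.0 kcal/mol for the barrier in electronic energy above the separated molecules at M06-2X/def2-TZVP//B3LYP-D3(BJ)/def2-SVP in the gas phase was 2.7 kcal/mol too low. Over the whole step the calculation ends on a reaction energy of -16.5 kcal/mol in electronic energy between the separate, relaxed molecules of the two sides at M06-2X/def2-TZVP//B3LYP-D3(BJ)/def2-SVP in the gas phase.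

The geometry of the saddle point comes next. The optimised structure has N7-C2 at 1.92 Å at the transition state. The forecast of 2.10 Å for N7-C2 was 0.18 Å too long. The other forming bond appears as N6-C4 at 2.37 Å. The forecast of 2.50 Å for N6-C4 was 0.13 Å too long, which counts as a hit. In the finished ring the calculation has N7-C2 at 1.46 Å at the product end of the path and N6-C4 at 1.54 Å.

Then the electrons. By bond order is meant the Wiberg bond order in the IAO basis, by charge the IAO charge, at B3LYP-D3(BJ)/def2-SVP. Between the two molecules, partner A has given up 0.15 e of charge at the transition state, and partner B has taken up 0.15 e of charge at the transition state. Atom by atom, the path starts with a charge of -0.26 e on N7 at the reactant end of the path and arrives at a charge of -0.13 e on N7 at the transition state. The same comparison for the carbon with the cyano groups sets a charge of -0.06 e on C4 at the reactant end of the path beside a charge of -0.12 e on C4 at the transition state.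

The saddle-point structure carries N7-C2 with a bond order of 0.47 next to N6-C4 with a bond order of 0.24. Inside the two partners it has C2-C4 with a bond order of 1.37 and N6-N3 with a bond order of 2.20. Counted from one end of the path to the other, N7-C2 stands at 48% of its change in bond order, and N6-C4 stands at 27% of its change in bond order. The two forming bonds have made 37% of their change in bond order on average. The blind forecast that the transition state would be early holds: the transition state is early.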